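The formyl member is drawn as `CC1(C)[C@@H](C=O)[C@H:3]2[CH:5]=[CH:9][C@@H:6]1[C:7](=O)[O:4]2>>O=[C:7]=[O:4].CC1(C)[C@@H](C=O)[CH:3]=[CH:5][CH:9]=[CH:6]1`, and the chloro member as `CC1(C)[C@@H](Cl)[C@H:3]2[CH:5]=[CH:9][C@@H:6]1[C:7](=O)[O:4]2>>O=[C:7]=[O:4].CC1(C)[C@@H](Cl)[CH:3]=[CH:5][CH:9]=[CH:6]1`.

One class holds both reactions shown: taken from left to right as drawn, either one is a retro-Diels-Alder loss of carbon dioxide from the bicyclic adduct of a 2-pyrone and an alkene.

A single group is exchanged between the two structures: the formyl member carries a formyl group on one ring carbon, and the chloro member carries a chloro group on that same carbon. The left-hand side of each reaction holds one bicyclic molecule. Its bridgeheads, C3 and C6, are linked by three bridges: C5 and C9, joined by a double bond; O4 and C7, with C7 also bearing a carbonyl oxygen; and a pair of saturated carbons, one with two methyl groups and the other with the exchanged group. The right-hand side holds two molecules: carbon dioxide and a six-membered carbon ring with two carbon-carbon double bonds. In both members, C6-C7 breaks and C3-O4 breaks. C3-C5 rises to a double bond, C6-C9 rises to a double bond, O4-C7 rises to a double bond, and C5-C9 drops to a single bond. On the left-hand side, the carbon bearing the exchanged group has no changing bond of its own and is bonded directly to C3. On the right-hand side, that carbon is bonded to C3 as an end of the new C3-C5 double bond.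

Either member's reaction energy is a difference between the separate, relaxed molecules of the two sides: right-hand side less left-hand side; the same structures, those optimised in the gas phase, are used in both media; neither the kind of energy nor the level changes: each number is an electronic reaction energy at B3LYP-D3(BJ)/def2-SVP; which member has the lower, that is the more negative, reaction energy is said only for differences above 1.0 kcal/mol.

In the gas phase, -3.1 kcal/mol is computed as the reaction energy of the formyl member, -5.0 kcal/mol as that of the chloro member: a difference of 1.9 kcal/mol, and the chloro member lies lower.

In a conductor-like polarizable continuum model of toluene the formyl member shows a reaction energy of -1.3 kcal/mol, the chloro member one of -3.9 kcal/mol: a difference of 2.6 kcal/mol, and the chloro member lies lower.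

The chloro member's reaction energy less the formyl member's equals the energy of an exchange on paper, in which the chloro member's reaction runs forwards and the formyl member's backwards.

Between the gas phase and the conductor-like model of toluene the shifts in reaction energy are +1.8 kcal/mol for the formyl member, +1.1 kcal/mol for the chloro member; that takes the difference from -1.9 kcal/mol to -2.6 kcal/mol: a change of 0.7 kcal/mol.

In this class, where 107 pairs of 109 reactions are counted, one reaction energy shifts by 1.9 kcal/mol and a pair's difference by 0.3 kcal/mol (median sizes); in eight pairs out of ten the difference changes by 0.5 kcal/mol at most; a lower member can be named in the gas phase in 50 pairs: in the conductor-like model of toluene the same member is lower in 45, the other in none, and the call is too close in 5; the pairs counted for the class include this pair.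

Given a further pair from this class, the difference in the gas phase is kept as the estimate in the conductor-like model of toluene, with 0.5 kcal/mol either way covering eight cases out of ten; in 45 of the 50 ranked pairs the lower member stays the same; a difference changes by 0.3 kcal/mol in the median, a reaction energy on its own shifts by 1.9 kcal/mol: at least twice as much; the counts compare one setting with the other and give no verdict on the continuum model.

The rule, applied to this pair, misses by 0.7 kcal/mol, outside the 0.5 kcal/mol allowed; and the chloro member keeps the lower reaction energy from the gas phase to the conductor-like model of toluene.

How often such an estimate holds was counted on some computed cases of the class; for further cases it may hold less often.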